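What can be read off the drawn structure before any energy is known? In `Br/[C:7](=[CH:3]/[CH:1]=[CH2:8])[CH:4]=[CH2:5]` the bromine sits on C7, an inner carbon of the chain, flanked by C3 and C4. The two chain ends, C5 and C8, are plain methylene groups. C8-C5 forms, so a six-membered ring closes and gives `Br[C:7]1=[CH:4][CH2:5][CH2:8][CH:1]=[CH:3]1`. Along the way C1-C3 rises to a double bond and C7-C4 rises to a double bond, while C8-C1 drops to a single bond, C3-C7 drops to a single bond and C4-C5 drops to a single bond.

How high should the climb be? The forecaster reasoned that the bromine stands on neither of the two joining carbons and should disturb the closure only slightly. It expected the halogen to add a small amount, if anything. The forecaster argued that the chain would have to leave its extended shape to bring the ends near, and that this cost would be counted into a barrier taken from the lowest minimum. On the energy of reaction, the forecaster reasoned that a pi bond would be traded for a sigma bond in an unstrained ring, and that some loss of extended conjugation would offset the gain.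

Which convention has to be fixed before a number means anything? Here it is: what follows is electronic energy at ωB97M-V/def2-TZVP on geometries from B3LYP-D3(BJ)/def2-SVP in the gas phase wherever nothing else is named, with each barrier counted from the reactant at its lowest located minimum. For the closure the calculation finds a barrier of 29.8 kcal/mol in electronic energy above the reactant at its lowest located minimum at ωB97M-V/def2-TZVP//B3LYP-D3(BJ)/def2-SVP in the gas phase. On that height, the blind forecast of 32.0 kcal/mol for the barrier in electronic energy above the reactant at its lowest located minimum at ωB97M-V/def2-TZVP//B3LYP-D3(BJ)/def2-SVP in the gas phase lies 2.2 kcal/mol over the calculated value. The blind forecast of -18.0 kcal/mol for the reaction energy in electronic energy between the separate, relaxed molecules of the two sides at ωB97M-V/def2-TZVP//B3LYP-D3(BJ)/def2-SVP in the gas phase lies 2.2 kcal/mol over the calculated value.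

From where else can the same saddle point be counted? The path itself supplies a barrier of 23.4 kcal/mol in electronic energy above the minimum at the reactant end of the path at ωB97M-V/def2-TZVP//B3LYP-D3(BJ)/def2-SVP in the gas phase.

What do other levels say on the same geometries? Keeping the structures of the saddle point and of the minima on both sides as B3LYP-D3(BJ)/def2-SVP gave them, the barrier in electronic energy above the reactant at its lowest located minimum in the gas phase is 27.7 kcal/mol at B3LYP-D3(BJ)/def2-SVP, 28.7 kcal/mol at M06-2X/6-31G(d), 29.9 kcal/mol at ωB97X-D/def2-TZVP and 29.8 kcal/mol at ωB97M-V/def2-TZVP. Against the geometry's own level, set against B3LYP-D3(BJ)/def2-SVP, M06-2X/6-31G(d)//B3LYP-D3(BJ)/def2-SVP moves the barrier, counted from the reactant at its lowest located minimum, by 0.9 kcal/mol, which counts as about the same, both in electronic energy in the gas phase. In turn, set against B3LYP-D3(BJ)/def2-SVP, ωB97X-D/def2-TZVP//B3LYP-D3(BJ)/def2-SVP raises the barrier, counted from the reactant at its lowest located minimum, by 2.1 kcal/mol, both in electronic energy in the gas phase.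

What does a surrounding medium do? Going from the gas phase to a conductor-like polarizable continuum model of acetonitrile at B3LYP-D3(BJ)/def2-SVP, in electronic energy, moves the barrier, counted from the reactant at its lowest located minimum, by 0.0 kcal/mol, which counts as about the same. With the other model of that solvent, going from the gas phase to the SMD (solvation model based on density) continuum model of acetonitrile at B3LYP-D3(BJ)/def2-SVP, in electronic energy, moves the barrier, counted from the reactant at its lowest located minimum, by 0.8 kcal/mol, which counts as about the same.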